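What has to be made and broken in `C/[N:6]=[N+:9](\C)[N-:8]C(=O)C(F)F.C[C:3]#[CH:1]>>C[N:6]1[N:9](C)[N:8](C(=O)C(F)F)[CH:1]=[C:3]1C`? Two bonds form, N6-C3 and N8-C1, and they close a ring of five atoms: N6, N9, N8, C1 and C3. No bond is drawn as lost outright. N6-N9 drops to a single bond, and C3-C1, a triple bond in `[CH:1]#[C:3]C`, is a double bond in `C[C:3]1=[CH:1][N:8](C(=O)C(F)F)[N:9](C)[N:6]1C`. In `C/[N:6]=[N+:9](\C)[N-:8]C(=O)C(F)F`, N9 carries a positive charge and N8 a negative one; the drawn product has neither. N6 and N9 each bear a methyl group and N8 bears the difluoroacetyl group, while C3 bears a methyl group and C1 a hydrogen. The step drawn here, read from left to right, is a 1,3-dipolar cycloaddition of an azimine to an alkyne.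

What does a sceptic need to know next? Where the saddle point lies, and at which level it was found. The saddle point and the minima on both sides were optimised at B3LYP-D3(BJ)/def2-SVP, and every other level named below is a single point on those geometries. How high is the barrier at the level of the optimisation? What does each single point give for this same saddle point? How far does each stand from the opening figure?

What follows is electronic energy at B3LYP-D3(BJ)/def2-SVP in the gas phase wherever nothing else is named, with each barrier counted from the separated molecules. The calculation finds a barrier in electronic energy above the separated molecules at B3LYP-D3(BJ)/def2-SVP in the gas phase that comes to 7.6 kcal/mol. The first single point brings a barrier in electronic energy above the separated molecules at M06-2X/6-31G(d)//B3LYP-D3(BJ)/def2-SVP in the gas phase that comes to 9.7 kcal/mol. With the second comes a barrier in electronic energy above the separated molecules at M06-2X/def2-TZVP//B3LYP-D3(BJ)/def2-SVP in the gas phase that comes to 15.3 kcal/mol. The third yields a barrier in electronic energy above the separated molecules at ωB97M-V/def2-TZVP//B3LYP-D3(BJ)/def2-SVP in the gas phase that comes to 13.9 kcal/mol. For the fourth, the saddle point carries a barrier in electronic energy above the separated molecules at ωB97X-D/def2-SVP//B3LYP-D3(BJ)/def2-SVP in the gas phase that comes to 10.8 kcal/mol.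

And the step as a whole, from the two reactants to the product? Optimisation level and single points each have an answer, taken in the same sequence. The step opens with a reaction energy in electronic energy between the separate, relaxed molecules of the two sides at B3LYP-D3(BJ)/def2-SVP in the gas phase that comes to -62.0 kcal/mol. Beside it stands a reaction energy in electronic energy between the separate, relaxed molecules of the two sides at M06-2X/6-31G(d)//B3LYP-D3(BJ)/def2-SVP in the gas phase that comes to -64.9 kcal/mol. Then comes a reaction energy in electronic energy between the separate, relaxed molecules of the two sides at M06-2X/def2-TZVP//B3LYP-D3(BJ)/def2-SVP in the gas phase that comes to -56.8 kcal/mol. The next answer is a reaction energy in electronic energy between the separate, relaxed molecules of the two sides at ωB97M-V/def2-TZVP//B3LYP-D3(BJ)/def2-SVP in the gas phase that comes to -59.0 kcal/mol. The series closes with a reaction energy in electronic energy between the separate, relaxed molecules of the two sides at ωB97X-D/def2-SVP//B3LYP-D3(BJ)/def2-SVP in the gas phase that comes to -67.9 kcal/mol.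

Back to the saddle point, and to the distance between each single point and the barrier from the optimisation level. Start with the first single point: in electronic energy in the gas phase, the change from B3LYP-D3(BJ)/def2-SVP to M06-2X/6-31G(d)//B3LYP-D3(BJ)/def2-SVP raises the barrier, counted from the separated molecules, by 2.1 kcal/mol. The second is next: in electronic energy in the gas phase, the change from B3LYP-D3(BJ)/def2-SVP to M06-2X/def2-TZVP//B3LYP-D3(BJ)/def2-SVP raises the barrier, counted from the separated molecules, by 7.7 kcal/mol. As for the third, in electronic energy in the gas phase, the change from B3LYP-D3(BJ)/def2-SVP to ωB97M-V/def2-TZVP//B3LYP-D3(BJ)/def2-SVP raises the barrier, counted from the separated molecules, by 6.3 kcal/mol. And for the fourth, in electronic energy in the gas phase, the change from B3LYP-D3(BJ)/def2-SVP to ωB97X-D/def2-SVP//B3LYP-D3(BJ)/def2-SVP raises the barrier, counted from the separated molecules, by 3.2 kcal/mol.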